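What do the drawn structures show, and what has to be asked of a calculation? The reactant `[H]/N=C\[C:2]12O[N:8]1[C:1](C)=[CH:9]2` is a bicycle. C2 carries an imine side chain and is bonded to the ring oxygen, to N8 and to C9. N8 is bonded to that same oxygen, to C2 and to C1. C1 carries a methyl group and is drawn with a double bond to C9. So C2, the oxygen and N8 make a three-membered ring, while C2, N8, C1 and C9 make a four-membered ring, and the two rings share one edge. In the product `[H]/N=C\[c:2]1o[n:8][c:1](C)[cH:9]1` the imine side chain and the methyl group sit where they sat, but the shared edge is gone. C2-N8 breaks. What remains is a single five-membered ring of the oxygen, N8, C1, C9 and C2.

What would one expect from that alone? The forecaster reasoned that the shared bond belongs to two small rings and should therefore be weak from the start. It reasoned that the released electrons would flow into the ring's pi system as the ring flattens. The forecaster thought that neither the methyl group nor the imine group would stand in the way of the separation. The forecaster judged the product to lie very low, so the transition state should come early, with only a short stretch of the bond needed. It expected bond breaking and flattening to go as one smooth event, without an intermediate, so the path should have one stage. The forecaster argued that openings of this kind should cost little, and that the nitrogen-oxygen bond and the imine group would make this one easier still.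

Before any number can be weighed, its terms must be fixed. On the energies, energies are given in electronic energy at B3LYP-D3(BJ)/def2-SVP in the gas phase, unless something else is named, and a barrier is counted from the minimum at the reactant end of the path. On the bonding, the bond orders are of Wiberg's kind, in the IAO basis and the charges are IAO charges.

Where do C2 and N8 stand at the start of the stretch? 2% into the stretch of the path in which the bonds change, the electronic energy at B3LYP-D3(BJ)/def2-SVP in the gas phase stands at 5.0 kcal/mol above the minimum at the reactant end of the path; C2-N8 is 1.53 Å long (bond order 0.88).

The next thing to know is the distance between the same two atoms at the far end of the stretch, and the energy there. 98% into that stretch the energy stands at 21.4 kcal/mol; C2-N8 is 1.99 Å long (bond order 0.19).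

How high is the top that lies between these two points? The path passes over a 23.6 kcal/mol barrier in electronic energy above the minimum at the reactant end of the path at B3LYP-D3(BJ)/def2-SVP in the gas phase. A second energy on the same geometries yields a 26.0 kcal/mol barrier in electronic energy above the minimum at the reactant end of the path at ωB97M-V/def2-TZVP//B3LYP-D3(BJ)/def2-SVP in the gas phase. Against the path's own height, the blind forecast of 15.0 kcal/mol for the barrier in electronic energy above the minimum at the reactant end of the path at B3LYP-D3(BJ)/def2-SVP in the gas phase lies 8.6 kcal/mol under the calculated value.

Where on the stretch does that top lie? The transition state comes at 82% of the stretch of the path in which the bonds change. As for its position, the blind forecast that the transition state would be early does not hold: judged by how far the bond changes have come, the transition state is late.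

One question is left: is there any second event hidden in the path? The forecast that the path would run in one stage holds: the path has a single stage.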